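Which bonds change in `O=C(c1ccco1)[C@H]1C[C@@H:6]2[CH:8]=[CH:5][C@H:2]1[N:7]=[N:4]2>>O=C(c1ccco1)[C@H]1C[CH:6]=[CH:8][CH:5]=[CH:2]1.[N:4]#[N:7]`, and what can this step tell me about a further one of its kind?

Two bonds have to break, C6-N4 and N7-C2. The step drawn here, read from left to right, is a retro-Diels-Alder loss of dinitrogen from the bicyclic adduct of an azine and an alkene.

Start with the reactant. C2 and C6 are its two bridgehead carbons, and each carries one hydrogen. Three bridges of two atoms each join them. One is the nitrogen pair, N7 on C2 and N4 on C6, with a double bond between the two nitrogens. One is the alkene pair, C5 on C2 and C8 on C6. The third is a pair of saturated carbons without labels: a methylene group on C6 and a methine carbon on C2. That methine carbon bears the acyl group, a carbonyl carbon whose other partner is a furan ring, attached at the ring carbon next to the furan oxygen.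

The product side holds two molecules. One is dinitrogen, `[N:4]#[N:7]`, made of N4 and N7. The other is `O=C(c1ccco1)[C@@H]1[CH:2]=[CH:5][CH:8]=[CH:6]C1`, a six-membered carbon ring with two double bonds. In it, C2 is an alkene carbon bonded to the carbon with the acyl group, and C6 is an alkene carbon bonded to the methylene group.

No pair of atoms that stood apart in the reactant is bonded on the product side. What is new lies in bonds already present: C6-C8 rises to a double bond, C2-C5 rises to a double bond, N4-N7 rises to a triple bond, and C5-C8 drops to a single bond.

Each reaction energy is taken between the separate, relaxed molecules of the two sides; electronic energies in the gas phase are used throughout; the geometries come from B3LYP-D3(BJ)/def2-SVP and stay the same at both levels. At B3LYP-D3(BJ)/def2-SVP this step's reaction energy is -34.8 kcal/mol; at ωB97M-V/def2-TZVP it is -38.2 kcal/mol; that is a shift of -3.4 kcal/mol. For this class (538 counted steps), the shift has a median of -3.1 kcal/mol, eight of ten from -3.6 kcal/mol to -2.4 kcal/mol; this step is among those counted and lies inside that span. As to a further step of the class, take 3.1 kcal/mol off the value at B3LYP-D3(BJ)/def2-SVP, and the result estimates its reaction energy at ωB97M-V/def2-TZVP, with a margin of 0.7 kcal/mol, as far as that span reaches from the median; it is the shift's spread that the margin measures: how near either level comes to the true value is another matter. For this step the rule yields -34.8 kcal/mol less 3.1 kcal/mol, that is -37.9 kcal/mol; the calculation at ωB97M-V/def2-TZVP has -38.2 kcal/mol, 0.3 kcal/mol away, inside the margin.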